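`O=[C:3]=[CH:4]F.Fc1cc(F)cc([CH:2]=[O:8])c1`

You have two bonds to make here, C4-C2 and C3-O8, and none to break outright. C4-C3 drops to a single bond, and so does C2-O8. Where do these atoms sit? In `O=[C:3]=[CH:4]F`, C3 is the carbon between the oxygen and C4, and C4 carries the fluorine. In `[O:8]=[CH:2]c1cc(F)cc(F)c1`, C2 is the aldehyde carbon on the difluorophenyl ring, and O8 is its oxygen. And what do you get? The product `O=[C:3]1[O:8][C@@H:2](c2cc(F)cc(F)c2)[C@@H:4]1F` is a four-membered ring with one oxygen in it. Walk round it with me: C3 to C4, C4 to C2, C2 to O8, and O8 back to C3.

The calculation locates a saddle point for this step at B3LYP-D3(BJ)/def2-SVP, and the minima on both sides were optimised at that level too. Every other level you meet today is a single point on those same geometries.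

What is open, then? How high is the barrier at the geometries' own level? What does each of the other levels do to that number? And what is the reaction energy at each of them?

One convention before we touch any energy: unless something else is named, an energy here is an electronic energy at B3LYP-D3(BJ)/def2-SVP in the gas phase, and a barrier is counted from the separated molecules.

Take the shifts ahead of the barriers themselves. Keep the geometries and change only the basis set. What happens? The calculation finds that in electronic energy in the gas phase, the change from B3LYP-D3(BJ)/def2-SVP to B3LYP-D3(BJ)/def2-TZVP//B3LYP-D3(BJ)/def2-SVP raises the barrier, counted from the separated molecules, by 1.9 kcal/mol.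

Now take a level that differs from the geometries' own in functional and in basis set. How large is the shift this time? Again from the calculation, in electronic energy in the gas phase, the change from B3LYP-D3(BJ)/def2-SVP to ωB97X-D/def2-TZVP//B3LYP-D3(BJ)/def2-SVP raises the barrier, counted from the separated molecules, by 6.2 kcal/mol.

With the shifts in hand, what are the barriers themselves? As computed, on the geometries optimised at B3LYP-D3(BJ)/def2-SVP, the saddle point's and those of the minima on both sides, the barrier in electronic energy above the separated molecules in the gas phase comes to 5.9 kcal/mol at B3LYP-D3(BJ)/def2-SVP, 7.7 kcal/mol at B3LYP-D3(BJ)/def2-TZVP and 12.1 kcal/mol at ωB97X-D/def2-TZVP.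

Now turn to the other end of the step, the product set against the starting molecules. For the geometries' own level, the calculation gives a -40.0 kcal/mol reaction energy in electronic energy between the separate, relaxed molecules of the two sides at B3LYP-D3(BJ)/def2-SVP in the gas phase. Taking the levels in the same order, you next have a -34.7 kcal/mol reaction energy in electronic energy between the separate, relaxed molecules of the two sides at B3LYP-D3(BJ)/def2-TZVP//B3LYP-D3(BJ)/def2-SVP in the gas phase. For the remaining one, the step comes out with a -41.0 kcal/mol reaction energy in electronic energy between the separate, relaxed molecules of the two sides at ωB97X-D/def2-TZVP//B3LYP-D3(BJ)/def2-SVP in the gas phase.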